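Can you walk me through this step atom by atom: what sits at the reacting atoms, and which bonds change?

Begin with the drawing and the groups on its labelled atoms: `CC[C@:8]1(c2cccc([N+](=O)[O-])c2)[CH2:3][C:7](=O)[O:4]1>>CC[C:8](c1cccc([N+](=O)[O-])c1)=[CH2:3].O=[C:7]=[O:4]`. The step drawn here, read from left to right, is a loss of carbon dioxide from a beta-lactone ([2+2] cycloreversion to an alkene).

In the reactant, C8 carries an ethyl group and a nitrophenyl ring, and its two remaining bonds go to C3 and O4, which leaves it with no hydrogen. The nitro group stands meta to the ring carbon joined to C8, and C8 is drawn with a defined configuration. C3 is a methylene carbon with two hydrogens, lying between C8 and C7. C7 is the carbonyl carbon of the ester group: it holds its exocyclic oxygen by a double bond and O4 by a single bond. O4 is the ring oxygen, bonded to C7 and C8, and the ring has four atoms.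

Two bonds break: C3-C7 and C8-O4. C3-C8 rises to a double bond. O4-C7 rises to a double bond as well. The alkene `[CH2:3]=[C:8](CC)c1cccc([N+](=O)[O-])c1` ends in a methylene group at C3, and C8 in it is no stereocentre. In `O=[C:7]=[O:4]`, C7 stands between O4 and the old carbonyl oxygen, with a double bond to each.

A solvent model enters by single points alone, on the geometries optimised in the gas phase; barriers are told in electronic energy, at B3LYP-D3(BJ)/def2-SVP; the zero of every barrier is the reactant at its lowest located minimum. This step's barrier stands at 34.1 kcal/mol in the gas phase and at 29.2 kcal/mol in a conductor-like polarizable continuum model of acetonitrile: a change of -4.9 kcal/mol. In the class as counted, 172 steps, the same change of medium shifts the barrier by -4.1 kcal/mol in the median, and by -6.8 kcal/mol to -0.6 kcal/mol in eight of ten; this step belongs to those counted and lies within that span. When a further step of the class is taken up, its barrier in the gas phase less 4.1 kcal/mol stands for the one in the conductor-like model of acetonitrile; the margin on that is 3.5 kcal/mol (so far does the span reach from its median); that margin is on the change of medium alone; the margin of this class is larger than half of its median shift (3.5 kcal/mol against 4.1 kcal/mol): in eight of ten counted steps the barrier shifts the same way, by -6.8 kcal/mol at one end and -0.6 kcal/mol at the other. This step's barrier by the rule is 34.1 kcal/mol less 4.1 kcal/mol, which is 30.0 kcal/mol; in the conductor-like model of acetonitrile the calculation finds 29.2 kcal/mol; the gap, 0.8 kcal/mol, lies inside the margin; the barrier in the gas phase, left as it is, lies 4.9 kcal/mol from the value computed in the conductor-like model of acetonitrile.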